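`Cl[c:1]1o[cH:3][cH:9][cH:6]1.COC(=O)[C:7](F)=[CH2:8]`

Start with the bonds, class. Two new bonds are needed: C1-C8 forms and C3-C7 forms. Look at who brings what. The ring compound `Cl[c:1]1o[cH:3][cH:9][cH:6]1` offers C1, which bears the chlorine, and C3 on the other side of the ring oxygen. The alkene `COC(=O)[C:7](F)=[CH2:8]` offers C7, which bears the fluorine and the ester group, and C8, its methylene end. What happens to the bonds in between? C1-C6 drops to a single bond, C9-C3 drops to a single bond, C8-C7 drops to a single bond, and C6-C9 rises to a double bond. You end with the bicyclic product `COC(=O)[C@@:7]1(F)[CH2:8][C@@:1]2(Cl)[CH:6]=[CH:9][C@@H:3]1O2`, in which the oxygen bridges C1 and C3. At the saddle point the reacting atoms form a ring of six atoms, and the approach is endo.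

Now you need a height, and a height needs a convention. Here it is: the level is B3LYP-D3(BJ)/def2-SVP in the gas phase and the energies are given in electronic energy, unless something else is named; a barrier is counted from the separated molecules. Every structure, the saddle point and the minima on both sides, was optimised there; every other level is a single point on those structures.

How high is the barrier at the geometry's own level? The calculation gives a barrier in electronic energy above the separated molecules at B3LYP-D3(BJ)/def2-SVP in the gas phase that comes to 16.1 kcal/mol. What does the same hybrid give once the dispersion term is left off? You get a barrier in electronic energy above the separated molecules at B3LYP/def2-SVP//B3LYP-D3(BJ)/def2-SVP in the gas phase that comes to 24.9 kcal/mol. And with the other small basis set? The answer is a barrier in electronic energy above the separated molecules at B3LYP/6-31G(d)//B3LYP-D3(BJ)/def2-SVP in the gas phase that comes to 24.0 kcal/mol. Next in the row stands a barrier in electronic energy above the separated molecules at PBE0-D3(BJ)/def2-SVP//B3LYP-D3(BJ)/def2-SVP in the gas phase that comes to 12.9 kcal/mol. Then comes a barrier in electronic energy above the separated molecules at ωB97M-V/def2-TZVP//B3LYP-D3(BJ)/def2-SVP in the gas phase that comes to 19.7 kcal/mol.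

What about the two sides of the equation? The geometry's own level yields a reaction energy of -11.2 kcal/mol in electronic energy between the separate, relaxed molecules of the two sides at B3LYP-D3(BJ)/def2-SVP in the gas phase. The triple-zeta single points yield a reaction energy of -17.0 kcal/mol in electronic energy between the separate, relaxed molecules of the two sides at ωB97M-V/def2-TZVP//B3LYP-D3(BJ)/def2-SVP in the gas phase.

Now the shifts, in the same order. For the dispersion term, at B3LYP-D3(BJ)/def2-SVP, in electronic energy, the D3(BJ) dispersion term lowers the barrier, counted from the separated molecules, by 8.8 kcal/mol. Going from B3LYP-D3(BJ)/def2-SVP to B3LYP/6-31G(d)//B3LYP-D3(BJ)/def2-SVP, in electronic energy in the gas phase, raises the barrier, counted from the separated molecules, by 8.0 kcal/mol. Going from B3LYP-D3(BJ)/def2-SVP to PBE0-D3(BJ)/def2-SVP//B3LYP-D3(BJ)/def2-SVP, in electronic energy in the gas phase, lowers the barrier, counted from the separated molecules, by 3.2 kcal/mol. Going from B3LYP-D3(BJ)/def2-SVP to ωB97M-V/def2-TZVP//B3LYP-D3(BJ)/def2-SVP, in electronic energy in the gas phase, raises the barrier, counted from the separated molecules, by 3.6 kcal/mol.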